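`O(c1cc(cn[c:2]1[Cl:9])N1CCNCCC1)C.c1cc[c:8]([O-:1])cc1`

How high is the barrier of this step, and which number should I quote?

The two bonds to watch are C2-O1 and C2-Cl9, both marked in this drawing: `O(c1cc(cn[c:2]1[Cl:9])N1CCNCCC1)C.c1cc[c:8]([O-:1])cc1>>c1[c:8]([O:1][c:2]2ncc(N3CCCNCC3)cc2OC)cccc1.[Cl-:9]`. C2-O1 forms and C2-Cl9 breaks. In the substrate, C2 is a carbon of the aromatic ring; its neighbours are the ring nitrogen and the carbon that carries the methoxy group. The phenoxide brings the negative charge, drawn on O1. In the product, C2 bears O1, and Cl9 stands apart as chloride. What happens here is an attack by an anionic nucleophile at a halogen-bearing aromatic carbon.

Let us take your question slowly, as one saddle point can carry several numbers, all of them correct. How high does it stand? Does the figure change with the kind of energy? And does it change with the zero of the count?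

For everything below, the measure is gas-phase electronic energy, from the isolated molecules, where nothing else is named. The neural network potential OrbMol v2 provided both geometries and energies.

Begin with the bare electronic energy: the step has an 8.7 kcal/mol barrier, in electronic energy, above the separate molecules. The path was traced from one starting conformer.

The next kind of energy to place is free energy, with its low modes treated after Grimme. That treatment scores each vibration as something between a simple oscillator and a free rotor, and the softer the vibration, the closer to the rotor. Free energy (298 K, 1 atm, Grimme's treatment of low modes) instead of electronic energy lifts the barrier from the separated molecules by 12.9 kcal/mol. The step then carries a 21.6 kcal/mol barrier, in free energy, above the separated molecules.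

Now for the zero. From where is the barrier counted: from the two molecules apart, or from the pair that they form? From the complex of the two partners the electronic barrier is 26.3 kcal/mol higher than from the separate molecules. The same saddle point carries a 35.0 kcal/mol barrier, in electronic energy, above the complex of both partners. Beside it stands a 34.9 kcal/mol barrier, in free energy, above the partners' complex.

What remains is the product side, with `N1CCCN(c2cnc(c(c2)OC)Oc2ccccc2)CC1` and chloride. The step has a -21.4 kcal/mol reaction energy, in electronic energy, between the two end minima, the products staying together as one complex (a count from the complex of the reactants, not from the separated molecules). The potential aims to copy ωB97M-V in def2-TZVPD. To match DFT on similar steps, the energy of the saddle point was lowered by three tenths of a kcal/mol.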